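Start at the reactant end of the path, with every bond still as drawn on the left of this reaction: `C/[C:5]([N:9]=[N+:2]=[N-:8])=[N:3]\c1ccc(-c2ccc(Br)cc2)cc1>>C[c:5]1[n:9][n:2][n:8][n:3]1-c1ccc(-c2ccc(Br)cc2)cc1`. As drawn, from left to right, this step is an azide-tetrazole ring closure.

The reactant is an open chain at its reacting end. C5 carries a methyl group, the azide group through N9, and a double bond to N3. The azide group is the run N9, N2, N8, with a formal plus charge on N2 and a formal minus charge on N8. N8 is the terminal atom and bears no other group. N3 is the nitrogen of the double bond, and it bears an aryl group: a benzene ring whose para position carries a second benzene ring, and that second ring has a bromine at its own para position. Across the N3-C5 double bond, the drawing sets the methyl group and the aryl group on the same side and the azide group on the other.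

Now the product. It is a five-membered ring of one carbon and four nitrogens, with no formal charges left. Read round it, the atoms run C5, N9, N2, N8, N3 and back to C5. The methyl group is still on C5 and the aryl group is still on N3, so these two groups stand on neighbouring ring atoms. No atom enters or leaves, so reactant and product are isomers.

What has to happen between the two ends? The terminal nitrogen N8 has to meet N3. N3-N8 forms, this is the one new bond, and nothing breaks. With the ring written in alternating single and double bonds, N2-N9 and N3-C5 each drop to a single bond and C5-N9 rises to a double bond. The double bond at C5 thus changes partner, from N3 to N9. N3 goes from two bonded neighbours to three: C5, the aryl carbon and N8. N2-N8 is drawn double in the azide group and double again in that written ring, so the drawing alone leaves any change in it unseen. How far has N3-N8 come at the saddle point, and where does that stand among steps of its class?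

At B3LYP-D3(BJ)/def2-SVP in the gas phase: electronic energies, counted from the minimum at the reactant end of the path; a bond's progress is the share made of its change in Wiberg bond order between the path's two ends. 14.2 kcal/mol up to the saddle point, -11.6 kcal/mol from end to end of the path. At the saddle point N3-N8 measures 2.16 Å (bond order 0.33). The 382 steps of its class, computed alike, have a median of 36% for how far the forming bond has come at the saddle point, and eight of ten lie between 23% and 39%; here it is 25%: this step lies inside that span. Of these steps the half with a reaction energy of +0.9 kcal/mol or under has its saddle points at a median of 25%, the other half at 38%: in this class the bonds have come less far at the saddle points of the steps with the lower reaction energies; this step is of the half with the lower reaction energies. Over 87 classes computed alike the classes' saddle points lie at a median of 27% in the most downhill third of the classes, by their median reaction energies (-107.9 kcal/mol to -31.5 kcal/mol), of 39% in the middle third and of 51% in the third at the uphill end (-9.5 kcal/mol to +39.7 kcal/mol); this step's class, at +0.9 kcal/mol, stands in the last third; for related steps textbooks know this direction, the more downhill the earlier the saddle point, as the Hammond postulate. A next step of this step's class has 13 points to allow for around the class's median: eight of ten or more of its steps keep within that; less far the lower that next step's reaction energy. At the more reliable ωB97M-V/def2-TZVP the median reaction energy for this step's class would be about -5 kcal/mol in place of +0.9 kcal/mol, so over half of the steps counted for it are downhill, not uphill.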